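How far does the barrier of a step like this one move between two kinds of calculation, and what do I allow for on a next step of its kind?

Start with what is drawn, `c1cc([C+]([CH:7]=[CH2:6])[CH:4]=[CH2:3])co1>>c1cc(C2=[CH:4][CH2:3][CH2:6][CH+:7]2)co1`: a furan ring sits on the unlabelled central carbon, joined through a ring carbon that is not bonded to the oxygen, and that central carbon is the direct neighbour of C4 and C7.

As drawn, from left to right, this step is a 4 pi electrocyclic ring closure of a pentadienyl cation.

Now take the reactant piece by piece. In `[CH2:6]=[CH:7][C+]([CH:4]=[CH2:3])c1ccoc1` the central carbon carries the formal positive charge and three groups: the furan ring and two vinyl groups. One vinyl group runs from C4 to its methylene end, C3; the other runs from C7 to its methylene end, C6. C4 and C7 each bear one hydrogen, while C3 and C6 each bear two and carry no substituent. The furan ring therefore lies two bonds from C4 and C7, and three bonds from C3 and C6.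

The step joins the two methylene ends: C6-C3 forms, and no bond breaks. C6-C7 drops to a single bond, and C4-C3 drops to a single bond.

The product, `[CH:4]1=C(c2ccoc2)[CH+:7][CH2:6][CH2:3]1`, holds a new five-membered carbon ring. C3 and C6 are its linked methylene groups, C4 now shares a double bond with the carbon bearing the furan ring, and C7 bears the formal positive charge along with its one hydrogen.

The geometries come from B3LYP-D3(BJ)/def2-SVP; the barriers, electronic energies in the gas phase, count from the reactant at its lowest located minimum. This step's barrier reads 15.2 kcal/mol at M06-2X/def2-TZVP and 14.3 kcal/mol at ωB97M-V/def2-TZVP, a move by -0.9 kcal/mol. That move has a median of -1.2 kcal/mol in its class (39 steps computed alike) and runs from -1.7 kcal/mol to -0.8 kcal/mol in eight of ten: this step lies inside that span. For a next step of this class computed alike: add the class's median to the barrier at M06-2X/def2-TZVP and allow for 0.5 kcal/mol: so near the sum came to the barrier at ωB97M-V/def2-TZVP in eight of ten or more of these steps. For this step the sum is 14.0 kcal/mol and the barrier at ωB97M-V/def2-TZVP 14.3 kcal/mol: 0.3 kcal/mol apart, within the allowance.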